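Which bonds are made and broken in the step `CO[CH:8](OC)[C:5](=[O:9])[N-:6][N+:3](C)(C)C>>CO[CH:8](OC)[N:6]=[C:5]=[O:9].C[N:3](C)C`, and what stands at its reacting atoms?

In the reactant `CO[CH:8](OC)[C:5](=[O:9])[N-:6][N+:3](C)(C)C`, C8 carries one hydrogen and two methoxy groups and is bonded to the carbonyl carbon C5. C5 holds O9 by a double bond and is also bonded to N6, which bears a formal negative charge. N6 is bonded to N3, which bears a formal positive charge and three methyl groups.

The step drawn here, read from left to right, is a Curtius-type rearrangement of an N-acyl aminimide, the carbon group passing from the acyl carbon to nitrogen as the tertiary amine leaves.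

The product side has two neutral molecules. One is dimethoxymethyl isocyanate, `CO[CH:8](OC)[N:6]=[C:5]=[O:9]`, in which C5 has just two neighbours, N6 and O9, with a double bond to each. The other is trimethylamine, `C[N:3](C)C`, in which N3 carries the three methyl groups and no formal charge. N6 is uncharged on this side as well.

C8-N6 is the new bond on the product side, and it is the one bond that forms. C8-C5 and N6-N3 are gone, so two bonds break. C5-N6 rises to a double bond. C8 now has three neighbours other than hydrogen that are not carbon: the two methoxy oxygens and N6. N6 has C8 and C5 as its neighbours.

Each reaction energy is taken between the separate, relaxed molecules of the two sides; all energies are electronic energies in the gas phase; the two levels differ in how the energy is computed, not in the structures: the geometries are those of B3LYP-D3(BJ)/def2-SVP. From M06-2X/def2-TZVP to ωB97M-V/def2-TZVP this step's reaction energy goes from -25.6 kcal/mol to -24.7 kcal/mol; the shift is +0.9 kcal/mol. Over 33 counted steps of this class, the shift has its median at +1.1 kcal/mol; +0.7 kcal/mol to +1.3 kcal/mol holds eight of ten; this step is among those counted and lies inside that span. As to a further step of the class, the reaction energy at ωB97M-V/def2-TZVP is estimated as the one at M06-2X/def2-TZVP plus 1.1 kcal/mol, usually to within 0.4 kcal/mol, that span's farthest reach from its median; that margin is on the change of level alone. Applied to this step, the rule turns -25.6 kcal/mol into -24.5 kcal/mol (plus 1.1 kcal/mol), where ωB97M-V/def2-TZVP gives -24.7 kcal/mol; the two values lie 0.2 kcal/mol apart, inside the margin; the rule aside, 0.9 kcal/mol separates the value at M06-2X/def2-TZVP from the value at ωB97M-V/def2-TZVP.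

How often such an estimate holds was counted on some computed cases of the class; for further cases it may hold less often.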